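Student: How high is the barrier when a thiolate takes a methyl group from a sulfonium ion, and what does the transition state look like?

The forecaster thought at once of a methyl transfer between two sulfur centres. Before I retell the rest of that reasoning, let me set out what is drawn. The whole step is `CC[S-:4].C[S+:8](C)[CH3:6]>>CC[S:4][CH3:6].C[S:8]C`. An anion with its formal negative charge on sulfur meets a cation whose sulfur carries three methyl groups and the formal positive charge. S4-C6 forms, C6-S8 breaks, and both products are drawn neutral. For the names used from here on, partner A is `CC[S-:4]`, which bears S4, and partner B is `C[S+:8](C)[CH3:6]`, which bears C6 and S8.

Now the forecast, made from the structures alone. The forecaster pictured a substitution at a saturated carbon, with the incoming sulfur expected to approach opposite the departing one. It reasoned that a methyl carbon should be an open target, and it thought that its three hydrogens could flatten as the exchange goes on. The forecaster judged the ethyl group and the two remaining methyl groups to be spectators. It argued that a neutral sulfide departing from a cation should make the displacement easy. It also thought that the polar medium would steady the two ions in their complex, so that the climb from that complex should come out somewhat raised. From these two pulls the forecaster concluded on a barrier of middling size. On the geometry, the forecaster reasoned that both partial bonds should be stretched beyond an ordinary single bond between carbon and sulfur. It expected the two to be nearly equal, since the entering and the leaving atom are both sulfur. The forecaster thought that the release of free energy should leave the forming bond the longer of the two, and it judged that the transition state would be central.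

So much for what can be said with no computer at hand. Let us go through the calculation in the same order in which a chemist would inspect a saddle point: geometry, then bonding, then energy.

Start with the bond that is being made. The optimised saddle point has S4-C6 at 2.57 Å at the transition state, and the forecast of 2.40 Å for S4-C6 is 0.17 Å shorter than the calculated value. For scale, the finished bond is S4-C6 at 1.82 Å at the product end of the path.

Turn next to the bond being given up, which starts as C6-S8 at 1.81 Å at the reactant end of the path. At the top of the path the calculation finds C6-S8 at 2.23 Å at the transition state. On this length, the forecast of 2.30 Å for C6-S8 is 0.07 Å longer than the calculated value and counts as a hit. The two partial bonds, though, differ more in length than the forecaster expected when it called them nearly equal.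

Lengths alone do not tell how much bonding is left, and for that we need a definition: by bond order is meant the Wiberg bond order in the IAO basis, by charge the IAO charge, at B3LYP-D3(BJ)/ma-def2-SVP (with p functions on hydrogen). With that settled, S4-C6 has covered 38% of the way to its product bond order at the transition state, while C6-S8 has covered 45% of the way to its product bond order. Averaged over the pair, the two forming and breaking bonds have made 42% of their change in bond order on average. Where does that place the saddle point along the path? The blind forecast that the transition state would be central holds: this is a central transition state.

The charges follow the methyl group on its way. In the computed structures S4 goes from a charge of -0.86 e on S4 at the reactant end of the path to a charge of -0.60 e on S4 at the transition state. S8 goes from a charge of 0.77 e on S8 at the reactant end of the path to a charge of 0.41 e on S8 at the transition state.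

Your question about the height comes last, and an energy needs its convention spelled out: barriers are counted from the complex of the two partners; the geometries were optimised in that medium too; unless something else is named they are given in free energy (low modes after Grimme, 1 M), in a conductor-like polarizable continuum model of acetonitrile, at PBE0-D3(BJ)/def2-TZVP//B3LYP-D3(BJ)/ma-def2-SVP (with p functions on hydrogen). The step as a whole has a reaction energy in free energy (low modes after Grimme, 1 M) between the minima at the two ends of the path at PBE0-D3(BJ)/def2-TZVP//B3LYP-D3(BJ)/ma-def2-SVP (with p functions on hydrogen) in a conductor-like polarizable continuum model of acetonitrile that comes to -26.9 kcal/mol. The climb to the saddle point comes out as a 16.3 kcal/mol barrier in free energy (low modes after Grimme, 1 M) above the complex of the two partners at PBE0-D3(BJ)/def2-TZVP//B3LYP-D3(BJ)/ma-def2-SVP (with p functions on hydrogen) in a conductor-like polarizable continuum model of acetonitrile. Set against that figure, the blind forecast of 15.0 kcal/mol for the barrier in free energy (low modes after Grimme, 1 M) above the complex of the two partners at PBE0-D3(BJ)/def2-TZVP//B3LYP-D3(BJ)/ma-def2-SVP (with p functions on hydrogen) in a conductor-like polarizable continuum model of acetonitrile lies 1.3 kcal/mol under the calculated value and counts as a hit.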